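Bonds to account for in `C1(=O)C=C([C@]2(C)CC(=O)[C@@H](C)[C@@]([C@H]2C1)(CC[C@@H](C[C:6]([O-:8])=O)C)C)C.C(=C)[CH2:3][Br:2]>>[C:6](C[C@H](CC[C@@]1([C@H]2CC(C=C(C)[C@]2(C)CC(=O)[C@H]1C)=O)C)C)(=O)[O:8][CH2:3]C=C.[Br-:2]`: O8-C3 forms and C3-Br2 breaks. O8 is the negatively charged oxygen on C6 of the substrate, and C3 is the methylene carbon of the allyl bromide, the one that carries Br2. The substrate is two fused six-membered rings, each with a ketone carbonyl, plus a side chain ending in the carboxylate. Nothing in the two rings is drawn as changing. In the product O8 is bonded to C3 in an ester group, and Br2 stands alone as bromide. The one negative charge is on O8 in the reactants and on Br2 in the products.

The change drawn is a displacement of halide from an alkyl halide by a carboxylate.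

There is one saddle point here, and several numbers can be quoted as its barrier. How high is it? In which kind of energy? Counted from what?

The baseline: gas-phase electronic energy is meant, counted from the isolated molecules, unless said otherwise. The origin of both energies and geometries is OrbMol v2, a neural network potential. For this saddle point that gives a 4.2 kcal/mol barrier, in electronic energy, above the separate molecules. The path started from a single initial conformer.

Now the kind of energy, as far as I have it. Note for later on the treatment of low modes after Grimme: each vibration's entropy lies between that of a harmonic oscillator and that of a free rotor, the softer the vibration the closer to the rotor, while zero-point energy and enthalpy stay harmonic. In free energy (298 K, 1 atm, Grimme's treatment of low modes), the barrier from the separate molecules stands 13.9 kcal/mol higher than in electronic energy. That leaves an 18.1 kcal/mol barrier, in free energy, above the separate molecules.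

Now the zero. Two partners offer two of them: the molecules apart, or the pair held in contact in one minimum. For the second zero the saddle point has a 16.3 kcal/mol barrier, in electronic energy, above the partners' complex. The electronic barrier is 12.1 kcal/mol higher from the complex of both partners than from the separated molecules. Beside it stands a 16.7 kcal/mol barrier, in free energy, above the two partners' complex. The potential imitates ωB97M-V/def2-TZVPD.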